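On seeing the two structures, the forecaster thought of an insertion: the double bond of the alkene would push itself into a single bond of the other molecule. To fix names, partner A is `[H]/N=[CH:7]/[CH:3]=O`, which bears C3 and C7, and partner B is `[CH2:6]=[CH:1]C`, which bears C1 and C6. As drawn, `[H]/N=[CH:7]/[CH:3]=O.C[CH:1]=[CH2:6]>>[H]/N=[CH:7]/[CH2:6][C@@H:1](C)[CH:3]=O` has C1-C3 as a new bond and C6-C7 as a new bond, while C3-C7 breaks. The carbon-nitrogen and carbon-oxygen double bonds are drawn alike on both sides. The four labelled carbons are the reacting atoms, and at the transition state they make a ring of four atoms.

The forecaster reasoned that such a four-centre exchange between two closed-shell molecules would be orbitally unfavourable. It therefore expected a barrier above what a cycloaddition or a sigmatropic shift would show. The forecaster thought that the two heteroatom double bonds next to C3-C7 would ease the stretching of that bond somewhat, but it judged that this relief would count for little. On the geometry, the forecaster argued that the methyl group should make C1 the more electron-rich end of the alkene, but it was probably mistaken, since a methyl group normally makes the far carbon, here C6, the richer end. It expected the bond from C1 to the aldehyde carbon C3 to be the more advanced of the two new bonds, and it expected the bond from C6 to the imine carbon C7 to trail. C1-C3 should then be the shorter contact at the saddle point. The forecaster reasoned that C3-C7 would have to stretch a good deal before either new bond could become strong. Both new bonds would still stand beyond their final lengths, so the forecaster pictured a transition state about midway along the path.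

Now to the calculated geometry, taking the bond to the aldehyde carbon as the starting point. The optimised saddle point has C1-C3 at 1.73 Å at the transition state, against C1-C3 at 1.52 Å at the product end of the path. The blind forecast of 2.10 Å for C1-C3 at the transition state was 0.37 Å too long. The other new bond, to the imine carbon, shows up as C6-C7 at 2.08 Å, and it ends as C6-C7 at 1.51 Å at the product end of the path. For this contact, the blind forecast of 2.30 Å for C6-C7 at the transition state was 0.22 Å too long. Side by side, C6-C7 at the transition state, 2.08 Å, is longer than C1-C3, 1.73 Å. The bond that has to go is found as C3-C7 at 1.50 Å at the reactant end of the path and as C3-C7 at 1.76 Å at the transition state.

Lengths are one measure of where the saddle point sits; bond orders are another. A word on definitions: charges are IAO charges and bond orders are Wiberg bond orders in the IAO basis, at B3LYP-D3(BJ)/def2-SVP. By that count, C1-C3 stands at 65% of its change in bond order at the transition state, and C6-C7 stands at 31% of its change in bond order. For the breaking bond, C3-C7 stands at 39% of its change in bond order. The old alkene bond appears as C1-C6 with a bond order of 1.19. Over the whole set, on average the three forming and breaking bonds stand at 45% of their change in bond order. As to where that places the saddle point, the blind forecast that the transition state would be central holds: the transition state is central.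

What remains is the height of the climb and what it is spent on. The conventions come in here: barriers are counted from the complex of the two partners; unless something else is named they are given in electronic energy, in the gas phase, at M06-2X/def2-TZVP//B3LYP-D3(BJ)/def2-SVP. The calculation splits the cost between the two molecules, and the 44.0 kcal/mol of electronic energy to distort partner A, the 12.7 kcal/mol of electronic energy to distort partner B and the electronic interaction energy of 0.4 kcal/mol between them add up to the barrier of 57.1 kcal/mol in electronic energy above the separated molecules at B3LYP-D3(BJ)/def2-SVP in the gas phase. The far end of the path is reached with a -24.0 kcal/mol reaction energy in electronic energy between the minima at the two ends of the path at M06-2X/def2-TZVP//B3LYP-D3(BJ)/def2-SVP in the gas phase. For the climb itself, the calculation returns a barrier of 61.6 kcal/mol in electronic energy above the complex of the two partners at M06-2X/def2-TZVP//B3LYP-D3(BJ)/def2-SVP in the gas phase. The blind forecast of 65.0 kcal/mol for the barrier in electronic energy above the complex of the two partners at M06-2X/def2-TZVP//B3LYP-D3(BJ)/def2-SVP in the gas phase was 3.4 kcal/mol too high.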